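The azomethine imine `CCC(=O)[N-:3][N+:2](C)=[CH2:4]` carries a propanoyl group on N3, the nitrogen with the formal negative charge. Its neighbour N2 holds the formal positive charge, bears a methyl group and is doubly bonded to the methylene carbon C4. In the alkene `CO[CH:1]=[CH2:8]` the methoxy group sits on C1, through its oxygen, while C8 is an unsubstituted methylene end. The reaction as drawn is `CCC(=O)[N-:3][N+:2](C)=[CH2:4].CO[CH:1]=[CH2:8]>>CCC(=O)[N:3]1[N:2](C)[CH2:4][CH2:8][C@H:1]1OC`. As drawn, from left to right, this step is a 1,3-dipolar cycloaddition of an azomethine imine to an alkene. Two bonds form: C4-C8 joins the methylene end of the azomethine imine to the methylene end of the alkene, and N3-C1 joins the acylated nitrogen to the carbon that bears the methoxy group. C4-N2 drops to a single bond, and C8-C1 drops to a single bond. The product `CCC(=O)N1[C@H](OC)CCN1C` contains a five-membered ring that holds both nitrogens, with the propanoyl group and the methoxy group on neighbouring ring atoms. The transition state of this path has the endo shape.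

The bond orders are of Wiberg's kind, in the IAO basis and the charges are IAO charges. Unless the sentence names something else, read every energy as electronic energy at B3LYP-D3(BJ)/def2-SVP in the gas phase and every barrier as measured from the complex of the two partners. The atoms to watch along the path are C4 with C8 and N3 with C1. Once 25% of the stretch of the path in which the bonds change lies behind, the electronic energy at B3LYP-D3(BJ)/def2-SVP in the gas phase has come to 8.4 kcal/mol above the complex of the two partners; C4-C8 measures 2.23 Å (bond order 0.29), N3-C1 measures 2.59 Å (0.13).

How high does the transition state stand? The climb to it comes out as a 9.3 kcal/mol barrier at B3LYP-D3(BJ)/def2-SVP in the gas phase, in electronic energy, above the complex of the two partners, set beside a 12.9 kcal/mol barrier at ωB97M-V/def2-TZVP//B3LYP-D3(BJ)/def2-SVP in the gas phase, in electronic energy, above the complex of the two partners. Where on the path does the transition state lie? In the calculation, 34% of the stretch of the path in which the bonds change lies before the transition state. And how far have the two forming bonds come there, counted by bond order? The two forming bonds have made 31% of their change in bond order at the transition state, on average: by that measure (under 40% early, over 60% late) it is early; where it lies on the way, in per cent of the stretch, is another measure. Which of the two forming bonds, C4-C8 or N3-C1, has come further at the transition state? C4-C8 is further along than N3-C1 at the transition state.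

Do the two bonds change together or one after the other over the whole stretch? Along the path C4-C8 changes before N3-C1. Each bond can be placed on its own: C4-C8 reaches half of its change at 37% of the stretch of the path in which the bonds change, and N3-C1 reaches half of its change at 66% of that stretch. The path runs in one stage.

The same pairs of atoms, C4 with C8 and N3 with C1, are read once more near the close of the stretch. Once 99% of the stretch of the path in which the bonds change lies behind, the electronic energy at B3LYP-D3(BJ)/def2-SVP in the gas phase has come to 25.7 kcal/mol below the complex of the two partners; C4-C8 measures 1.55 Å (bond order 0.99), N3-C1 measures 1.57 Å (0.89). At 99% of that stretch the path is not yet at its end: the energy there lies 11.3 kcal/mol above the minimum at the product end of the path. For the step as a whole, the calculation gives a reaction energy of -37.0 kcal/mol at B3LYP-D3(BJ)/def2-SVP in the gas phase, in electronic energy, between the minima at the two ends of the path.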